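`[C:4](=[O:9])([N:5]1[C@:3]([CH2:8]C2CCCCC2)(CC[CH2:1]1)[C:6](OCc1ccccc1)=[O:7])[CH3:2]`

Around the moving bond sit an acetyl group and a pyrrolidine ring. Carbonyl carbon C4 carries methyl C2 and oxygen O9, while ring nitrogen N5 is bonded to the ring methylene C1 and to the fully substituted ring carbon C3, which bears a benzyl ester and a cyclohexylmethyl group. Your question was: what does it cost to turn that acetyl group over? Here is the molecule: `[C:4](=[O:9])([N:5]1[C@:3]([CH2:8]C2CCCCC2)(CC[CH2:1]1)[C:6](OCc1ccccc1)=[O:7])[CH3:2]`. The moving part is C4-N5, the bond that joins the acetyl group to the ring. What happens here is a turn about the carbon-nitrogen bond in a tertiary amide. In the starting form C3 stands on the side of O9, and in the final form C1 does. The energies and structures come from OrbMol v2, which is a neural network potential.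

A blind forecast came with this molecule: the forecaster saw the drawing, the kind of step and a note on the starting form, and no number. The forecaster judged the starting form comfortable, with methyl C2 facing the small ring methylene C1, while the final form would press C2 against C3 and its bulky branches and give O9 little to gain near C1. Some twisting of the ester and the side chain could bring relief, yet the forecaster still placed the final form uphill, by more than in an ordinary proline amide. For the barrier, it began from the lost overlap between the nitrogen lone pair and the carbonyl, and took the usual cost for a tertiary amide in the gas phase as its base. Crowding around C3 already unsettled the starting form, the ring nitrogen could pyramidalise easily at the top of the barrier, and the electron-withdrawing ester weakened donation from nitrogen, so it trimmed that base somewhat. At the top of the barrier it pictured C4-N5 giving up its partial double bond and stretching toward a single bond, helped by crowding at nitrogen.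

Now for the calculation. Numbers mean gas-phase electronic energy, measured from the starting minimum. The calculation gives a barrier of 9.7 kcal/mol. The path was traced from a single starting conformer. The same profile holds a barrier of 15.4 kcal/mol for the way back, and the end lies 5.7 kcal/mol below the start. Only one of the two paths over the top was computed.

Take the geometry along the path one step at a time. C4-N5 passes from 1.38 Å through 1.45 Å at the top of the barrier to 1.36 Å. In the starting form the total of the bond angles around N5 is 342°, at the top of the barrier about 335°, in the final form 360°. At the top of the barrier C3 and C1 straddle the carbonyl plane and lean toward O9. Two torsions trace the swing of the acetyl group. The torsion angle O9-C4-N5-C1 reads 66° at the top of the barrier, against about 140° in the starting form and about 0° in the final form. The torsion O9-C4-N5-C3 is about 10° in the starting form, -58° at the top of the barrier and about 180° in the final form. The remaining acetyl bonds complete the picture. C4-O9 is 1.21 Å in the starting form, 1.20 Å at the top of the barrier and 1.22 Å in the final form. In the starting form C4-C2 is 1.51 Å, at the top of the barrier 1.50 Å, in the final form 1.51 Å. The substituents on the ring take part as well. A turn about C3-C8 comes with the motion, and a turn about C3-C6 comes with the motion. At the top of the barrier the torsion angle N5-C3-C6-O7 comes to 122°; it is about 130° in the starting form and about 50° in the final form. OrbMol v2 aims to copy ωB97M-V with def2-TZVPD.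

Now lay the forecast beside the calculation. On the barrier the forecaster offered 16.5 kcal/mol, which is 6.8 kcal/mol too high. On end minus start the forecaster named 2.5 kcal/mol, which is 8.2 kcal/mol too high. For the axis at the transition state the guess, 1.45 Å, equals what was computed.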